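Seeing `C[SiH:2](C)[C@@H:3]1[CH:7]=[CH:1][CH:6]=[C:8]1c1ccc(Br)cc1>>C[SiH:2](C)[C@H:7]1[CH:3]=[C:8](c2ccc(Br)cc2)[CH:6]=[CH:1]1`, the forecaster thought at once of silicon stepping to the next ring carbon.

The step drawn here, read from left to right, is a [1,5]-sigmatropic shift of a silyl group around a cyclopentadiene ring.

The drawing reads easily. The ring has five carbons: C3, C7, C1, C6 and C8. On the left, the dimethylsilyl group sits on C3, which is joined to C7 and to C8. C8 carries the bromophenyl group, and the ring double bonds are C7-C1 and C6-C8. On the right, the silyl group sits on C7, the bromophenyl group is still on C8, and the ring double bonds are C3-C8 and C1-C6. So Si2-C3 breaks and Si2-C7 forms. C3-C8 and C1-C6 each rise to a double bond, while C7-C1 and C6-C8 each drop to a single bond. The two methyl groups stay on silicon, and the bromine stays on its aryl ring.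

The forecaster pictured one concerted move with silicon bridging C3 and C7. Silicon would sit over the ring and touch the five-carbon system as it crossed. The forecaster reasoned that silicon would suit this move because its large, diffuse orbitals could reach both carbons at once. It also reasoned that silicon-carbon bonds would be long and easily polarised. Stretching one bond while making the next should cost relatively little. The forecaster concluded that a silicon group would need less energy to move than a carbon or a hydrogen. It then guessed a figure for the barrier.

At the transition state, both silicon-carbon distances should be stretched well past a normal single bond. They should also be nearly equal. The forecaster reasoned that Si2-C3 would stay slightly the shorter of the two, since the product should be a bit more stable. Two such distances would make the transition state central.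

Now for the calculation, which locates a transition state with a single imaginary frequency of 273i cm-1. The path has a single stage.

The bond that leaves comes first. The optimised structure has Si2-C3 measuring 1.94 Å at the reactant end of the path. Next comes Si2-C3 measuring 2.19 Å at the transition state, and the forecast of 2.32 Å for Si2-C3 came out 0.13 Å too long, which counts as a hit.

The new bond finishes with Si2-C7 measuring 1.93 Å at the product end of the path. The same path shows Si2-C7 measuring 2.18 Å at the transition state, and the forecast of 2.40 Å for Si2-C7 came out 0.22 Å too long. Si2-C7 at the transition state, 2.18 Å, and Si2-C3, 2.19 Å, are about the same.

Charges are IAO charges and bond orders are Wiberg bond orders in the IAO basis, at B3LYP-D3(BJ)/def2-SVP. On the silicon bonds, the transition state carries an Si2-C7 bond order of 0.40 at the transition state and an Si2-C3 bond order of 0.39. Si2-C7 stands at 50% of its change in bond order, and Si2-C3 stands at 52% of its change in bond order. On average the two forming and breaking bonds stand at 51% of their change in bond order. The blind forecast that the transition state would be central holds: this is a central transition state. At the transition state, Si2-C3 and Si2-C7 are about equally far along. Of the stretching of the two forming and breaking bonds in the imaginary mode, Si2-C7 makes up 51%.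

Around the ring, the transition state carries a C3-C8 bond order of 1.30 at the transition state and a C1-C6 bond order of 1.47. Two other ring bonds carry a C7-C1 bond order of 1.32 and a C6-C8 bond order of 1.37.

The charges on the three atoms at the centre of the move come next. For silicon the pair is a charge of 0.97 e on Si2 at the reactant end of the path and a charge of 1.00 e on Si2 at the transition state. The carbon it leaves has a charge of -0.36 e on C3 at the reactant end of the path, then a charge of -0.24 e on C3 at the transition state. The carbon it moves to has a charge of -0.15 e on C7 at the reactant end of the path, then a charge of -0.24 e on C7 at the transition state.

How high is the climb over this transition state? What follows is electronic energy with zero-point energy at PBE0-D3(BJ)/def2-SVP on geometries from B3LYP-D3(BJ)/def2-SVP in the gas phase wherever nothing else is named, with each barrier counted from the reactant at its lowest located minimum. The climb comes out as a barrier of 13.3 kcal/mol in electronic energy with zero-point energy above the reactant at its lowest located minimum at PBE0-D3(BJ)/def2-SVP//B3LYP-D3(BJ)/def2-SVP in the gas phase. The blind forecast of 14.0 kcal/mol for the barrier in electronic energy with zero-point energy above the reactant at its lowest located minimum at PBE0-D3(BJ)/def2-SVP//B3LYP-D3(BJ)/def2-SVP in the gas phase came out 0.7 kcal/mol too high, which counts as a hit.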